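Two alkenes are set against one partner, `[N-]=[N+]=O`. In `[CH2:2]=[CH:5]C(C)(C)C` a tert-butyl group sits on C5, joined through its quaternary carbon; in `[CH2:2]=[CH:5]OC(C)C` an isopropoxy group sits on C5, joined through its oxygen. C2 is a bare methylene end in both alkenes, and nothing else differs. As drawn, the tert-butyl reaction is `[N-:7]=[N+:6]=[O:4].CC(C)(C)[CH:5]=[CH2:2]>>CC(C)(C)[C@H:5]1[N:7]=[N:6][O:4][CH2:2]1` and the isopropoxy reaction is `[N-:7]=[N+:6]=[O:4].CC(C)O[CH:5]=[CH2:2]>>CC(C)O[C@@H:5]1[N:7]=[N:6][O:4][CH2:2]1`. Two bonds form, O4-C2 and N7-C5, while C2-C5 drops to a single bond and O4-N6 drops to a single bond. The atoms N7, N6, O4, C2 and C5 close a five-membered ring. The varied group stands directly on an atom that gains a bond, namely C5.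

From the structures alone, the forecaster reasoned that the isopropoxy group would be a strong pi donor. The forecaster expected it to raise the highest occupied orbital of the alkene and to polarize the double bond. Oxygen lone pairs should stabilize positive character at C5 as the ring forms, which would lower the barrier. The tert-butyl group was expected to be a weak inductive donor with nothing of that kind to offer. A group of that size on a reacting carbon should also add cost in the forming ring. The forecaster concluded that the isopropoxy member would have the lower barrier, and it assumed a definite value for the gap.

Unless the sentence names something else, read every energy as electronic energy at ωB97M-V/def2-TZVP on geometries from B3LYP-D3(BJ)/def2-SVP in the gas phase and every barrier as measured from the separated molecules. The blind forecast that the isopropoxy member would have the lower barrier does not hold: the barrier in electronic energy above the separated molecules at ωB97M-V/def2-TZVP//B3LYP-D3(BJ)/def2-SVP in the gas phase for the isopropoxy member, 31.7 kcal/mol, is higher than that for the tert-butyl member, 29.1 kcal/mol. In the calculation, the barrier in electronic energy above the separated molecules at ωB97M-V/def2-TZVP//B3LYP-D3(BJ)/def2-SVP in the gas phase of the isopropoxy member lies 2.6 kcal/mol above that of the tert-butyl member. On the size of the gap, the blind forecast of 3.0 kcal/mol for the gap by which the isopropoxy member would lie below the other, both barriers taken in electronic energy above the separated molecules at ωB97M-V/def2-TZVP//B3LYP-D3(BJ)/def2-SVP in the gas phase, came out 5.6 kcal/mol too large.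

The two transition states come next. Bond orders are Wiberg bond orders in the IAO basis and charges are IAO charges, at B3LYP-D3(BJ)/def2-SVP. Along the path, the transition state is central in both members. For the two forming bonds, the two members are about the same in the share of its change in bond order that O4-C2 has made, the share of its change in bond order that N7-C5 has made and the charge on O4, all at the transition state. The atom that carries the varied group is the next place to look. At C5, the charge on C5 at the transition state of the tert-butyl member, -0.12 e, is more negative than that at the transition state of the isopropoxy member, 0.08 e. C5 bonds to N7, where the charge on N7 at the transition state of the tert-butyl member, -0.18 e, is more positive than that at the transition state of the isopropoxy member, -0.21 e. The methylene end C2 carries a charge of -0.22 e on C2 at the transition state of the tert-butyl member, and beside it stands a charge of -0.24 e on C2 at the transition state of the isopropoxy member.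

For the five-membered products the calculation finds that the reaction energy in electronic energy between the separate, relaxed molecules of the two sides at ωB97M-V/def2-TZVP//B3LYP-D3(BJ)/def2-SVP in the gas phase for the tert-butyl member, -13.3 kcal/mol, is lower than that for the isopropoxy member, -9.8 kcal/mol. One last comparison in the calculation stays with the method of the geometries: the barrier in electronic energy above the separated molecules at B3LYP-D3(BJ)/def2-SVP in the gas phase for the tert-butyl member, 23.6 kcal/mol, is lower than that for the isopropoxy member, 26.6 kcal/mol.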